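A: Start with the groups as drawn in `CCC(=O)/[CH:5]=[CH:3]/[C:2](C)(C)[S:1][C:7]#[N:8]>>CCC(=O)[C@H:5]([CH:3]=[C:2](C)C)[N:8]=[C:7]=[S:1]`. C2 carries two methyl groups and the sulfur S1 of the thiocyanate group. C5 carries the carbonyl group of the ketone, and a double bond joins C5 to C3.

B: And the other end of the thiocyanate group?

A: There C7 is bonded to S1, and a triple bond joins it to N8.

B: Which bonds must change?

A: N8-C5 forms and S1-C2 breaks. C2-C3 and S1-C7 rise to double bonds, C3-C5 drops to a single bond, and C7-N8 drops to a double bond. The step drawn here, read from left to right, is a [3,3]-sigmatropic rearrangement of an allylic cyanate or thiocyanate to an isocyanate or isothiocyanate.

B: What would one expect from these structures alone?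

A: The forecaster expected a single cyclic transition state with no intermediate. The forecaster reasoned that loosening S1-C2 would put partial positive charge on a tertiary carbon and give a trisubstituted alkene. It reasoned that the acyl group would make C5 a reluctant partner for N8, so N8-C5 should form late. It concluded that S1-C2 should change first.

B: And what would the height and the position of the transition state be?

A: The forecaster judged that the tertiary centre would lower the cost. It argued that the lost conjugation between ketone and alkene would raise the cost, and that the acyl group would do the same. With a small overall energy change, the transition state should sit roughly midway between reactant and product.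

B: How many stages does the path have?

A: The blind forecast that the path would run in one stage holds: the path has a single stage.

B: Then take me along the path.

A: What follows is electronic energy at B3LYP-D3(BJ)/def2-SVP in the gas phase, with each barrier counted from the minimum at the reactant end of the path, wherever nothing else is named. Bond orders are Wiberg bond orders in the IAO basis and charges are IAO charges. The bonds to look at are N8-C5 and S1-C2. At 49% of the stretch of the path in which the bonds change, the electronic energy at B3LYP-D3(BJ)/def2-SVP in the gas phase is 14.4 kcal/mol above the minimum at the reactant end of the path, with N8-C5 at 2.30 Å (bond order 0.20), S1-C2 at 2.78 Å (0.24).

B: Where does the transition state lie?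

A: 56% of the stretch of the path in which the bonds change lies before the transition state. The blind forecast that the transition state would be central holds: the two forming and breaking bonds have made 54% of their change in bond order at the transition state, on average: by that measure (under 40% early, over 60% late) it is central; where it lies on the way, in per cent of the stretch, is another measure.

B: How high is it?

A: The calculation gives a barrier of 24.8 kcal/mol in electronic energy above the minimum at the reactant end of the path at ωB97M-V/def2-TZVP//B3LYP-D3(BJ)/def2-SVP in the gas phase. Beside it stands a barrier of 14.7 kcal/mol in electronic energy above the minimum at the reactant end of the path at B3LYP-D3(BJ)/def2-SVP in the gas phase. The blind forecast of 26.0 kcal/mol for the barrier in electronic energy above the minimum at the reactant end of the path at B3LYP-D3(BJ)/def2-SVP in the gas phase proved 11.3 kcal/mol too high.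

B: Do S1-C2 and N8-C5 change together or one after the other?

A: The blind forecast that S1-C2 would change before N8-C5 along the path holds: along the path S1-C2 changes before N8-C5. S1-C2 reaches half of its change at 31% of the stretch of the path in which the bonds change, and N8-C5 reaches half of its change at 69% of that stretch.

B: And where do N8-C5 and S1-C2 stand further on?

A: At 100% of the stretch of the path in which the bonds change, the electronic energy at B3LYP-D3(BJ)/def2-SVP in the gas phase is 0.6 kcal/mol above the minimum at the reactant end of the path, with N8-C5 at 1.51 Å (bond order 0.88), S1-C2 at 3.26 Å (0.01). The path goes on beyond the point at 100% of that stretch: the energy there is still 8.6 kcal/mol above the minimum at the product end of the path. The step shows a reaction energy that comes to -8.0 kcal/mol in electronic energy between the minima at the two ends of the path at B3LYP-D3(BJ)/def2-SVP in the gas phase. With the geometries unchanged, a better level, ωB97M-V/def2-TZVP, gives this step a reaction energy of -1.0 kcal/mol.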